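`Oc1ccc([C@H:8]([CH2:1][CH:5]=[CH2:2])[CH:4]=[CH2:9])cc1>>Oc1ccc(/[CH:8]=[CH:4]/[CH2:9][CH2:2][CH:5]=[CH2:1])cc1`

`c1ccc(O[C@H:8]([CH2:1][CH:5]=[CH2:2])[CH:4]=[CH2:9])cc1>>c1ccc(O/[CH:8]=[CH:4]/[CH2:9][CH2:2][CH:5]=[CH2:1])cc1`

Each of the two reactions drawn here, read from left to right, is a Cope rearrangement.

Same core in both, the 4-hydroxyphenyl member and the phenoxy member: an unbranched chain of six carbons, running C2, C5, C1, C8, C4, C9, with a terminal double bond at each end, one between C2 and C5 and one between C4 and C9. C8 is the stereocentre; it holds a hydrogen, the allyl arm through C1, the vinyl arm through C4, and the varied group.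

Bond changes, identical for both: C2-C9 forms and C1-C8 breaks in the same step. C5-C1 and C8-C4 each rise to a double bond, while C2-C5 and C4-C9 each drop to a single bond.

The one changed group sits directly on C8, an atom that loses a bond. In the 4-hydroxyphenyl member, C8 is bonded to a carbon of a benzene ring, with the hydroxyl group on the ring carbon opposite that attachment. In the phenoxy member, C8 is bonded to an oxygen, and that oxygen to an unsubstituted phenyl ring.

Each product is again an open chain of the same six carbons: a terminal alkene at C1 and C5, methylene groups at C2 and C9, and a trans double bond between C4 and C8, with the group still on C8.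

The two barriers have the same kind of zero: the reactant at its lowest located minimum; one set of geometries, from B3LYP-D3(BJ)/def2-SVP, serves both levels; every barrier below is an electronic energy in the gas phase; a gap is called only where it is larger than 1.0 kcal/mol.

For the 4-hydroxyphenyl member the barrier at B3LYP/def2-SVP is 29.9 kcal/mol, for the phenoxy member it is 34.2 kcal/mol; between the two lies a gap of 4.3 kcal/mol, the 4-hydroxyphenyl member being the lower.

At B3LYP-D3(BJ)/def2-SVP the calculation gives 27.8 kcal/mol for the 4-hydroxyphenyl member and 31.8 kcal/mol for the phenoxy member; the 4-hydroxyphenyl member's is the lower by 4.0 kcal/mol.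

From B3LYP/def2-SVP to B3LYP-D3(BJ)/def2-SVP the 4-hydroxyphenyl member's barrier moves by -2.1 kcal/mol and the phenoxy member's by -2.4 kcal/mol; the gap, the phenoxy member's barrier less the 4-hydroxyphenyl member's, goes from +4.3 kcal/mol to +4.0 kcal/mol: a move of 0.3 kcal/mol.

Among 249 counted pairs that 192 reactions of the class form, 2.7 kcal/mol is the median size of a barrier's move and 0.5 kcal/mol that of a gap's; eight of ten gaps move by 0.9 kcal/mol or less; among the 152 pairs with a called gap at B3LYP/def2-SVP the order is the same at B3LYP-D3(BJ)/def2-SVP for 130, the other way round for 1 and too close to call for 21; this pair is among those counted.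

With a further pair of the class in view, the estimate of the gap at B3LYP-D3(BJ)/def2-SVP is the gap at B3LYP/def2-SVP, to within 0.9 kcal/mol in eight cases of ten; against a gap's 0.5 kcal/mol, a barrier's own median move is 2.7 kcal/mol: twice as much or more; the 0.9 kcal/mol comes from the spread of the gaps' moves and says nothing of the error of either level.

With 0.3 kcal/mol, the move of this pair's gap lies within the allowance of 0.9 kcal/mol; the pair's order holds: the 4-hydroxyphenyl member has the lower barrier at B3LYP/def2-SVP and at B3LYP-D3(BJ)/def2-SVP.

How often such an estimate holds was counted on some computed cases of the class; for further cases it may hold less often.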